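`CC(C)[C@H:5](C(F)F)[C:8](=O)[CH:4]=[N+:6]=[N-:7]>>CC(C)[C@H:5](C(F)F)[CH:4]=[C:8]=O.[N:6]#[N:7]`

`COC(=O)C[C@H:5](C(C)C)[C:8](=O)[CH:4]=[N+:6]=[N-:7]>>COC(=O)C[C@H:5](C(C)C)[CH:4]=[C:8]=O.[N:6]#[N:7]`

As drawn, from left to right, either reaction is a Wolff rearrangement.

One group changes between the two structures, and it sits on C5: the difluoromethyl member has a difluoromethyl group there, the (methoxycarbonyl)methyl member a (methoxycarbonyl)methyl group, which is a methylene carbon joined to a methyl ester. Everything else is shared. Each reactant is a diazo ketone. C8 is the carbonyl carbon, C4 is the diazo carbon with its one hydrogen, and N6 and N7 are the two nitrogens, with the positive formal charge on N6 and the negative one on N7. C5 is bonded to C8, to a hydrogen, to an isopropyl group and to the varied group. Now the bonds, for both reactions at once: C4-N6 breaks, C5-C8 breaks and C5-C4 forms. C8-C4 rises to a double bond, and N6-N7 to a triple bond. The varied group therefore stands directly on an atom that loses one bond and gains another, with C5 ending up on C4. Each reaction gives two products: dinitrogen, made of N6 and N7, and a ketene, in which C4 carries C5 and a hydrogen and C8 keeps its oxygen.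

Either member's barrier starts from the reactant at its lowest located minimum; one set of geometries, from B3LYP-D3(BJ)/def2-SVP, serves both levels; all barriers here are electronic energies in the gas phase; two barriers that lie 1.0 kcal/mol or less apart count as too close to call.

At B3LYP-D3(BJ)/def2-SVP the barrier is 43.7 kcal/mol for the difluoromethyl member and 42.4 kcal/mol for the (methoxycarbonyl)methyl member: the two lie 1.3 kcal/mol apart, and the (methoxycarbonyl)methyl member has the lower barrier.

At B3LYP-D3(BJ)/def2-TZVP the calculation gives 38.5 kcal/mol for the difluoromethyl member and 36.8 kcal/mol for the (methoxycarbonyl)methyl member: the two lie 1.7 kcal/mol apart, and the (methoxycarbonyl)methyl member has the lower barrier.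

From B3LYP-D3(BJ)/def2-SVP to B3LYP-D3(BJ)/def2-TZVP the difluoromethyl member's barrier moves by -5.2 kcal/mol and the (methoxycarbonyl)methyl member's by -5.6 kcal/mol: the gap (the (methoxycarbonyl)methyl member's barrier less the difluoromethyl member's) goes from -1.3 kcal/mol to -1.7 kcal/mol and so moves by 0.4 kcal/mol.

For the 135 pairs counted in this class, which 108 reactions make up, a single barrier moves by a median of 5.9 kcal/mol, the gap of a pair by a median of 0.6 kcal/mol, signs left aside; eight of ten gaps keep within 1.1 kcal/mol; of the 64 pairs whose gap is called at B3LYP-D3(BJ)/def2-SVP, the order is kept at B3LYP-D3(BJ)/def2-TZVP by 52, turned round by none and too close to call for 12; the count holds this pair too.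

Where a further pair of the class comes in, the gap at B3LYP-D3(BJ)/def2-TZVP is estimated as the gap at B3LYP-D3(BJ)/def2-SVP, plus or minus 1.1 kcal/mol in eight cases of ten; the barriers themselves move at least twice as far: 5.9 kcal/mol in the median against 0.6 kcal/mol; none of these numbers says how accurate either level is.

For this pair the gap's move is 0.4 kcal/mol: within the 1.1 kcal/mol of eight in ten; and the order stands: the lower barrier is the (methoxycarbonyl)methyl member's at B3LYP-D3(BJ)/def2-SVP and at B3LYP-D3(BJ)/def2-TZVP.

How often such an estimate holds was counted on some computed cases of the class; for further cases it may hold less often.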